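In `C/[N:5]=[N+:9](\C)[N-:3]C(=O)C(F)(F)F.C[CH:1]=[CH2:8]>>C[N:5]1[N:9](C)[N:3](C(=O)C(F)(F)F)[CH2:8][C@H:1]1C`, which bonds have to be made and broken, and how do the two sides of this step compare?

Two bonds have to be made, N5-C1 and N3-C8. What goes is one bond of each of two double bonds: N5-N9 drops to a single bond and C1-C8 drops to a single bond. As drawn, from left to right, this step is a 1,3-dipolar cycloaddition of an azimine to an alkene.

On the left stand two molecules. The azimine is an open chain of three nitrogen atoms, with a formal positive charge on the middle atom N9 and a formal negative charge on the end atom N3. N3 carries a trifluoroacetyl group, and the other end atom, N5, carries a methyl group. The alkene is propene: C1 carries a methyl group, and C8 is a methylene end. On the right stands one molecule, a saturated five-membered ring of three nitrogen atoms and two carbon atoms, drawn with no formal charges. The orientation is fixed by the drawing: the methyl-bearing carbon C1 takes N5, and the methylene end C8 takes N3, the atom with the trifluoroacetyl group. C1 is a stereocentre on the product side, drawn with one configuration.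

Everything here is at B3LYP-D3(BJ)/def2-SVP in the gas phase, the geometries and harmonic frequencies too; in this class two molecules become one; the two reaction energies told here are taken between the separate, relaxed molecules of the two sides, as the product side's energy less the reactant side's. The electronic reaction energy of this step, -44.8 kcal/mol, becomes -39.7 kcal/mol with zero-point energy: the correction amounts to +5.1 kcal/mol. Every vibration keeps some energy even at absolute zero, its zero-point energy; one molecule made from two has more vibrations than the two had together. Over all 22,029 computed steps in which two molecules become one, whatever their class, none larger than 28 non-hydrogen atoms, the corrections have their median at +4.5 kcal/mol; +3.4 kcal/mol to +5.6 kcal/mol holds four in five; for a similar step of a class not counted here: add 4.5 kcal/mol to its electronic reaction energy; margin 1.1 kcal/mol. That count is mostly of cycloadditions, though, and a whole class of any kind can lie outside its margin. For the 232 steps counted in this class alone the correction has a median of +4.6 kcal/mol and spans +4.2 kcal/mol to +5.1 kcal/mol in four cases of five; the step told here stands at the upper end of that range. With the class known, add 4.6 kcal/mol to a further step's electronic reaction energy to get the one with zero-point energy, with a margin of 0.5 kcal/mol, as far as that range reaches from the median; neither margin says how accurate a reaction energy is at this level: each measures the spread of the correction. The coarser rule, worked on this step, gives -40.3 kcal/mol where the calculation has -39.7 kcal/mol: 0.6 kcal/mol apart, inside the coarser rule's margin of 1.1 kcal/mol. The class's rule, worked likewise: -44.8 kcal/mol plus 4.6 kcal/mol gives -40.2 kcal/mol, 0.5 kcal/mol from the computed -39.7 kcal/mol, inside the class's margin of 0.5 kcal/mol; of the two the class's rule lands nearer.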